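Start with the dipole `C[N+:3](=[CH2:8])[N-:4]C(=O)C(F)(F)F`. Its nitrogen N3 carries a methyl group and a double bond to the methylene end C8, and it has the positive formal charge. Its neighbour N4 has the negative formal charge and bears the trifluoroacetyl group. The alkene is `C[CH:5]=[CH2:7]` in the methyl member and `O=C[CH:5]=[CH2:7]` in the formyl member. In each alkene, C7 is a methylene end and C5 carries the group that varies.

As drawn, the methyl member runs `C[N+:3](=[CH2:8])[N-:4]C(=O)C(F)(F)F.C[CH:5]=[CH2:7]>>C[N:3]1[CH2:8][C@@H:5](C)[CH2:7][N:4]1C(=O)C(F)(F)F`. Two bonds form, C8-C5 and N4-C7. C8-N3 drops to a single bond, and C5-C7 drops to a single bond. The varied group stands on C5, an atom that gains a bond.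

What should the swap of methyl for formyl do? The forecaster reasoned that conjugation with the formyl group would polarise the double bond strongly. It thought the methyl group too weak a donor to polarise that bond. It concluded that the formyl member should have the lower barrier, and it guessed a size for the gap.

The level is ωB97M-V/def2-TZVP//B3LYP-D3(BJ)/def2-SVP in the gas phase, the energies are given in electronic energy and a barrier is counted from the separated molecules, unless something else is named. The blind forecast that the formyl member would have the lower barrier holds: the barrier in electronic energy above the separated molecules at ωB97M-V/def2-TZVP//B3LYP-D3(BJ)/def2-SVP in the gas phase for the formyl member, 6.0 kcal/mol, is lower than that for the methyl member, 13.1 kcal/mol. On the size of the difference, the blind forecast of 3.5 kcal/mol for the gap by which the formyl member would lie below the other, both barriers taken in electronic energy above the separated molecules at ωB97M-V/def2-TZVP//B3LYP-D3(BJ)/def2-SVP in the gas phase, came out 3.6 kcal/mol too small. In the calculation, the barrier in electronic energy above the separated molecules at ωB97M-V/def2-TZVP//B3LYP-D3(BJ)/def2-SVP in the gas phase of the formyl member lies 7.1 kcal/mol below that of the methyl member.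

What happens at C5, the atom with the changed group? The bond forming there is C8-C5. In the optimised structures, C8-C5 at the transition state of the formyl member, 2.40 Å, is longer than that bond at the transition state of the methyl member, 2.20 Å.

The other forming bond, N4-C7, joins the nitrogen with the trifluoroacetyl group to the methylene carbon C7. Here N4-C7 at the transition state of the formyl member, 2.06 Å, is shorter than that bond at the transition state of the methyl member, 2.29 Å.

How far have the two forming bonds come as a pair? The bond orders are of Wiberg's kind, in the IAO basis, at B3LYP-D3(BJ)/def2-SVP. The mean share of their change in bond order that the two forming bonds have made at the transition state of the methyl member, 32%, and that at the transition state of the formyl member, 31%, are about the same. The transition state is early in both members.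

How evenly do the two change? The synchronicity at the transition state of the formyl member, 0.79, is smaller than that at the transition state of the methyl member, 0.85.

Where does the step end? Each product holds a five-membered ring with two neighbouring nitrogens, `C[C@@H]1CN(C)N(C(=O)C(F)(F)F)C1` for the methyl member and `CN1C[C@H](C=O)CN1C(=O)C(F)(F)F` for the formyl member. The reaction energy in electronic energy between the separate, relaxed molecules of the two sides at ωB97M-V/def2-TZVP//B3LYP-D3(BJ)/def2-SVP in the gas phase for the formyl member, -43.8 kcal/mol, is higher than that for the methyl member, -45.2 kcal/mol.

And the barriers at the level of the geometries? The barrier in electronic energy above the separated molecules at B3LYP-D3(BJ)/def2-SVP in the gas phase for the methyl member, 6.6 kcal/mol, is higher than that for the formyl member, -1.2 kcal/mol.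

Does the C8-C5 distance at the transition state go along with the barrier in this pair?

In this pair the lower barrier in electronic energy above the separated molecules at ωB97M-V/def2-TZVP//B3LYP-D3(BJ)/def2-SVP in the gas phase goes with the longer C8-C5 distance at the transition state.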